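The phenoxy member: `C[C:10]#[N+:9][CH-:2][C:3](Oc1ccccc1)=[C:6](C)[CH3:1]>>C/[CH:10]=[N:9]/[CH:2]=[C:3](/Oc1ccccc1)[C:6](C)=[CH2:1]`

The 1,3-dioxolan-2-yl member: `C[C:10]#[N+:9][CH-:2][C:3](C1OCCO1)=[C:6](C)[CH3:1]>>C/[CH:10]=[N:9]/[CH:2]=[C:3](/C1OCCO1)[C:6](C)=[CH2:1]`

Each of the two reactions drawn here, read from left to right, is a [1,6] shift of hydrogen from a methyl group, cis to the dipole on the far carbon of the vinyl group, to the nitrile carbon of a C-vinyl nitrile ylide, giving a 2-azatriene.

The single change between the two structures is the group on C3. The phenoxy member carries a phenoxy group there, bound through its oxygen; the 1,3-dioxolan-2-yl member carries a 1,3-dioxolan-2-yl group, bound through the ring carbon that stands between the two ring oxygens. That ring has five atoms.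

The rest of the drawing is shared. Each reactant is a nitrile ylide built on the chain C10, N9, C2, C3, C6, C1. C10 bears a methyl group and is triple-bonded to N9, which has the formal positive charge. C2 bears one hydrogen and the formal negative charge. C3 is double-bonded to C6, which bears two methyl groups, one of them containing C1.

In both members the bond H1-C1 breaks and the bond H1-C10 forms. C1-C6 rises to a double bond, C3-C2 rises to a double bond, and C6-C3 drops to a single bond. The link between the nitrile carbon and the nitrogen is drawn triple in the reactant and double in the product.

C3 belongs to neither the bond that forms nor the bond that breaks: C6 lies between it and C1, while C2 and N9 lie between it and C10. Each product is an uncharged open chain, with N9 between C2 and C10, a methylene end at C1 and the varied group still on C3.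

For either member a barrier is the height above the reactant at its lowest located minimum; the numbers compared are electronic energies in the gas phase; at 1.0 kcal/mol or less a gap counts as too close to call; each structure is the one optimised at B3LYP-D3(BJ)/def2-SVP, whatever the level of its energy.

At M06-2X/def2-TZVP the barrier is 16.7 kcal/mol for the phenoxy member and 14.0 kcal/mol for the 1,3-dioxolan-2-yl member; the gap is 2.7 kcal/mol, and the lower barrier is the 1,3-dioxolan-2-yl member's.

At ωB97M-V/def2-TZVP the calculation gives 15.9 kcal/mol for the phenoxy member and 13.6 kcal/mol for the 1,3-dioxolan-2-yl member, a gap of 2.3 kcal/mol with the 1,3-dioxolan-2-yl member as the lower.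

The barriers move by -0.8 kcal/mol for the phenoxy member and by -0.4 kcal/mol for the 1,3-dioxolan-2-yl member between M06-2X/def2-TZVP and ωB97M-V/def2-TZVP; the 1,3-dioxolan-2-yl member's barrier less the phenoxy member's makes a gap of -2.7 kcal/mol before the change and of -2.3 kcal/mol after, a move of 0.4 kcal/mol.

Across 162 counted pairs of 148 reactions in this class, a barrier's move has a median size of 0.9 kcal/mol, a gap's move one of 0.1 kcal/mol, and eight of ten gaps move by no more than 0.3 kcal/mol; of the 58 pairs with a called gap at M06-2X/def2-TZVP the order is the same at ωB97M-V/def2-TZVP for 56, the other way round for none and too close to call for 2; this pair is among those counted.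

Should a further pair of this class come up, carry the gap over from M06-2X/def2-TZVP to ωB97M-V/def2-TZVP unchanged and allow 0.3 kcal/mol, which covers eight cases of ten; a barrier by itself moves by 0.9 kcal/mol in the median, at least twice as far as a gap (0.1 kcal/mol); these numbers leave aside how near either level comes to the truth.

This pair's own move of the gap, 0.4 kcal/mol, lies beyond the 0.3 kcal/mol that covers eight cases of ten; the pair's order holds: the 1,3-dioxolan-2-yl member has the lower barrier at M06-2X/def2-TZVP and at ωB97M-V/def2-TZVP.

How often such an estimate holds was counted on some computed cases of the class; for further cases it may hold less often.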